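`O[O:13][C:6](CC[C:8](O)=[O:7])=[CH2:10]>>O[O:13][C:8](O)(CC[C:6]#[CH:10])[OH:7]` is the first reaction, and `C/[C:14](C[C:9](=O)[NH:3]N)=[N:2]/O>>C[C:14]1([N:2](O)[NH:3]N)C[C:9]1=O` is the second reaction. Which stands higher, the barrier for carrying the hydroperoxy group of the unsaturated acid from its alkene carbon over to its carboxyl carbon, or the barrier for turning the oxime hydrazide into a cyclopropanone, and how does the gap between the two compare in electronic energy and in free energy?

The first reaction starts from an open chain with two functional ends. At one end stands a carboxylic acid: C8 carries a hydroxyl group and a double bond to O7. Two methylene groups lead from C8 to C6. C6 is an alkene carbon, double-bonded to C10, and C10 is a methylene end that bears H10 and one other hydrogen. C6 also carries the hydroperoxy group, bound through O13, whose outer oxygen bears a hydrogen.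

Two bonds form here: C8-O13 and O7-H10. Two bonds break: C10-H10 and C6-O13. The hydroperoxy group changes carbon, from C6 to C8, and H10 changes its heavy atom, from C10 to O7. C8-O7 drops to a single bond, and C6-C10 rises to a triple bond. At the transition state the reacting atoms form a ring of six atoms: C6, O13, C8, O7, H10 and C10. The product has a terminal alkyne where the alkene stood, and C8 now carries three oxygens: the old hydroxyl group, O7 with the former H10 on it, and O13 with its outer oxygen. The two methylene groups between C8 and C6 stand unchanged.

The second reaction starts from a chain with an oxime at one end and a hydrazide at the other. C14 carries a methyl group and a double bond to N2, and N2 carries a hydroxyl group. One methylene group links C14 to C9, the carbonyl carbon of the hydrazide. C9 is bound to N3, which bears one hydrogen and an amino group.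

Two bonds form here as well: C9-C14 and N3-N2. One bond breaks: N3-C9. C14-N2 drops to a single bond. At the transition state the reacting atoms form a ring of four atoms: C9, C14, N2 and N3. The product is a cyclopropanone: C14, C9 and the methylene carbon make a ring of three atoms, and C9 keeps its carbonyl oxygen. C14 now bears the methyl group and a chain of three nitrogens, which starts at N2, still with its hydroxyl group, runs through N3 and ends in the amino group.

Side by side, the drawings share a few features. Each has a carbonyl group, each has one other double bond, and in each the carbonyl carbon takes up a new bond to an atom from elsewhere in the structure. They part in what becomes of these groups. In the first reaction the carbonyl group is gone from the product and the carbon-carbon double bond has become a triple bond. In the second reaction the carbonyl group stands in the product and the carbon-nitrogen double bond has become a single bond. The product of the first reaction has no ring, and the product of the second reaction has one. The hydrogens of the first reaction sit on carbon and on oxygen; those of the second reaction sit on carbon, on nitrogen and on oxygen.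

Looking at the changing bonds, one or more of the bonds that form or break in the first reaction end at a hydrogen atom, in the second reaction none does; both start from one molecule and end as one; the two are paired because their electronic barriers lie within 5.0 kcal/mol, their heavy atoms within three, they share no molecule and are not of one class.

All barriers here stand at ωB97M-V/def2-TZVP on geometries from B3LYP-D3(BJ)/def2-SVP in the gas phase; each barrier is counted from the minimum at the reactant end of the path. A frequency calculation at B3LYP-D3(BJ)/def2-SVP gives the zero-point and thermal terms; the temperature is 298.15 K.

For the first reaction, in kcal/mol: 94.8 in electronic energy, 90.3 with zero-point energy, 89.8 as an enthalpy, 91.7 as a free energy (harmonic, 1 atm), 91.1 as a free energy (low modes after Grimme, 1 M). From electronic energy to free energy, the second reaction's barrier in kcal/mol reads 99.8 (electronic energy), 97.0 (zero-point energy added), 96.8 (enthalpy), 97.7 (free energy, harmonic, 1 atm), 97.4 (free energy, low modes after Grimme, 1 M).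

Moving the standard state from 1 atm to 1 M leaves both free-energy barriers as they are: in each reaction one species goes in and one saddle point comes out. Apart from the standard state, the last step moves the first reaction's barrier by -0.6 and the second's by -0.3 kcal/mol: the low modes' treatment after Grimme.

In electronic energy the second reaction's barrier is the higher by 5.0 kcal/mol, in free energy (low modes after Grimme, 1 M) by 6.3 kcal/mol: the gap has grown by 1.3 kcal/mol. Zero-point energy changes the first reaction's barrier less the second's by -1.7, the step to enthalpy by -0.3, the step to free energy by +1.0 and the last step by -0.3 kcal/mol; a plus raises the first reaction's barrier against the second's. No other step moves the gap as far as zero-point energy does; in 74 of every 100 pairs of this kind (a hydrogen at the changing bonds in one reaction alone; both from one molecule to one) chosen as this one is, computed alike, in which one step leads at all, the same step leads; the parts of zero-point energy and of the step to free energy have opposite signs. Adding zero-point energy moves the first reaction's barrier by -4.5 and the second reaction's by -2.8 kcal/mol: the first reaction's step is the lower.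

In the unsaturated acid, C10-H10 sits at the methylene end of the alkene, where C10 is double-bonded to C6, the carbon that carries the hydroperoxy group. Counted off the drawings, the first reaction has eight bonds to hydrogen at its start and the second nine. Above 2,500 cm-1 the first reaction has eight modes in the reactant and seven at the saddle point, the second nine and nine; in both the first count equals the number of bonds to hydrogen atoms; the first reaction has one such mode fewer at its saddle point and one bond to hydrogen that breaks, C10-H10; the second reaction has none fewer and none that breaks. The first reaction's zero-point step has -4.8 from the modes above 2,500 cm-1 and +0.3 kcal/mol from all other modes together, the second's -0.2 and -2.6 kcal/mol: the part of the modes above 2,500 cm-1 is the lower in the first reaction.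

As in 79 of 100 pairs of this kind, the reaction with a hydrogen among the atoms whose bonds form or break has the lower zero-point step; this share is counted over all pairs of the kind, and asks only which zero-point step is the lower. The modes above 2,500 cm-1 are the stretches of the bonds to hydrogen; in the first reaction the hydrogen whose bond breaks has no such stretch at the saddle point, and that stretch's zero-point energy comes off the barrier; all other modes together close again 2.9 kcal/mol of the gap of 4.6 kcal/mol that the modes above 2,500 cm-1 put between the two zero-point steps.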